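Picture what the forecaster had in hand: the drawn structures, the list of bonds that change, and the kind of calculation that was asked for. What did it lack? Every number. The reaction is `C=N[C:1](=C)[CH2:9][CH:8](N)[N:5]=C>>N[CH:8]=[CH2:9].C=N[C:1](=C)[N:5]=C`. Read it off with me. In the reactant `C=N[C:1](=C)[CH2:9][CH:8](N)[N:5]=C` the chain runs from C1 over C9 and C8 to N5. C8 carries an amino group, and N5 is the nitrogen of an imine. Between reactant and products C1-N5 forms, C9-C1 breaks and C8-N5 breaks, while C8-C9 rises to a double bond. The four reacting atoms make a ring of four at the saddle point, and two molecules stand on the product side, `C=CN` and `C=NC(=C)N=C`.

How did the reasoning go from there? The forecaster reasoned that a four-membered arrangement in which two sigma bonds are reorganised at once should be costly. It reasoned that the lone pair on N5 and the imine attached to it would let the nitrogen reach C1 in a gentler manner. The forecaster thought that C1 would welcome the new bond. It thought that the amino group on C8 would steady positive character there and feed the growing double bond. The forecaster concluded that both effects should bring the barrier below that of a bare four-centre shift. For the geometry it expected the new C1-N5 bond to be still fairly long and the breaking C9-C1 bond to be stretched. It expected both changes to be about equally advanced, so that the transition state would be central.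

Now the calculation, geometry first. What does the ring look like? The calculation gives lengths of 1.54 Å for C1-N5 and 2.04 Å for C9-C1 and 1.57 Å for C8-N5 at the transition state. For what comes next you need a convention: charges are IAO charges and bond orders are Wiberg bond orders in the IAO basis, at B3LYP-D3(BJ)/def2-SVP on the data set's geometries. On how far each bond has come: C1-N5 has made 76% of its change in bond order at the transition state, and C9-C1 has made 56% of its change in bond order. That puts C1-N5 ahead of C9-C1, whereas the forecaster had expected the two to be about equally advanced. For the third bond, C8-N5 has made 20% of its change in bond order. Over the set, the three forming and breaking bonds have made 50% of their change in bond order on average.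

How high is the saddle point? A word on bookkeeping: barriers are counted from the reactant as the data set optimised it on its own; unless something else is named they are given in electronic energy, in the gas phase, at B3LYP-D3/TZVP. The saddle point and the energies, at B3LYP-D3/TZVP, come from the RGD1 data set, which assigned the saddle point to this reaction with a trained classifier and reports no path followed from it at a DFT level; ours, on the data set's geometries, are the bond orders and charges, at B3LYP-D3(BJ)/def2-SVP. The calculation gives a 70.2 kcal/mol barrier in electronic energy at B3LYP-D3/TZVP in the gas phase (above the reactant as the data set optimised it on its own). Between the two sides it gives a reaction energy in electronic energy at B3LYP-D3/TZVP in the gas phase (between the molecules of the two sides, each as the data set optimised it on its own) that comes to 15.4 kcal/mol. For the way back it gives a reverse barrier of 54.9 kcal/mol in electronic energy at B3LYP-D3/TZVP in the gas phase (above the separate products, each as the data set optimised it on its own).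

Now item by item. On the barrier: the blind forecast of 48.0 kcal/mol for the barrier in electronic energy at B3LYP-D3/TZVP in the gas phase (above the reactant as the data set optimised it on its own) was 22.2 kcal/mol too low. On the forming bond: the blind forecast of 1.95 Å for C1-N5 at the transition state was 0.41 Å too long. On the breaking carbon-carbon bond: the forecast of 2.10 Å for C9-C1 was 0.06 Å too long, which counts as a hit. On the position of the saddle point: the blind forecast that the transition state would be central holds: the saddle point is central.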